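The reaction as drawn is `CC(=O)O[C:8]1=[CH:3][C:7](=O)[C@H:9]1F>>CC(=O)O/[C:8]([CH:3]=[C:7]=O)=[CH:9]\F`. Look first at what hangs on the ring. The starting material is a four-membered ring made only of carbons. C9 bears the fluorine and one hydrogen, and it is a stereocentre. One ring neighbour of C9 is C8, which bears the ester group through its oxygen. The other ring neighbour of C9 is C7, the ketone carbon with its carbonyl oxygen. C3 bears a single hydrogen and sits between C7 and C8, joined to C8 by the ring double bond. No reagent is drawn: one molecule goes in, one comes out, and the two are isomers.

Now compare the two sides. C7-C9 breaks. C3-C8 drops to a single bond. C8-C9 rises to a double bond, and C7-C3 rises to a double bond. The ring is gone on the right-hand side. The ester group stays on C8 and the fluorine stays on C9, while C3 and C9 each keep their one hydrogen. C7 ends up with double bonds to C3 and to its oxygen. As drawn, from left to right, this step is an electrocyclic ring opening of a cyclobutenone to a vinylketene.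

What would one expect from these structures alone? The forecaster reasoned that the breaking of the ring bond and a twist at C9 would happen in one concerted step. It expected a single transition state and no intermediate. The forecaster thought the direction of that twist would matter most for the height of the barrier. The forecaster judged that a lone-pair donor such as fluorine would strongly prefer to turn outward. The forecaster mistakenly inferred that the drawn product calls for the fluorine to turn inward; with the fluorine trans to C3, it in fact calls for an outward turn. On that mistaken premise, the inward turn should push a filled orbital of the fluorine into the breaking bond in an unfavourable way. It should give a barrier noticeably above that of the parent ring opening. The forecaster assumed the ester group on C8 would change the picture very little. The forecaster pictured the breaking bond as already long at the transition state and the twist as advanced. That should put the transition state around the middle of the path.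

Now follow the molecule along the path. The bond to keep an eye on is C7-C9. Barriers are counted from the minimum at the reactant end of the path; unless something else is named they are given in electronic energy, in the gas phase, at B3LYP-D3(BJ)/def2-SVP. The bond orders are of Wiberg's kind, in the IAO basis. Take the first look close to the reactant end, at the length and the bond order of the ring bond that must go. At 1% of the stretch of the path in which the bonds change the electronic energy at B3LYP-D3(BJ)/def2-SVP in the gas phase is 6.4 kcal/mol above the minimum at the reactant end of the path, with C7-C9 at 1.64 Å (bond order 0.84).

Next comes the top of the climb. Where does the transition state lie? The transition state lies at 57% of the stretch of the path in which the bonds change. The blind forecast that the transition state would be central holds: judged by how far the bond changes have come, the transition state is central.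

How high is that top? The calculation gives a 21.9 kcal/mol barrier in electronic energy above the minimum at the reactant end of the path at B3LYP-D3(BJ)/def2-SVP in the gas phase. Alongside it stands a 25.9 kcal/mol barrier in electronic energy above the minimum at the reactant end of the path at ωB97M-V/def2-TZVP//B3LYP-D3(BJ)/def2-SVP in the gas phase. As for the height, the blind forecast of 33.0 kcal/mol for the barrier in electronic energy above the minimum at the reactant end of the path at B3LYP-D3(BJ)/def2-SVP in the gas phase came out 11.1 kcal/mol too high. The blind forecast that the path would run in one stage holds: the path runs in one stage.

What is left of the ring bond at the top of the climb? At 57% of the stretch of the path in which the bonds change the electronic energy at B3LYP-D3(BJ)/def2-SVP in the gas phase is 21.9 kcal/mol above the minimum at the reactant end of the path, with C7-C9 at 2.12 Å (bond order 0.39). At 57% of that stretch the path is not yet at its end: the energy there lies 20.9 kcal/mol above the minimum at the product end of the path. The whole step has a reaction energy in electronic energy between the minima at the two ends of the path at B3LYP-D3(BJ)/def2-SVP in the gas phase that comes to 1.0 kcal/mol.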